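On the board we draw the tert-butyl member, `CC(C)(C)[C:9]([CH:3]=[CH2:8])=[CH2:5].N#C[C:7]#[CH:1]>>CC(C)(C)[C:9]1=[CH:3][CH2:8][C:7](C#N)=[CH:1][CH2:5]1`. Let us take it slowly. The tert-butyl group sits on C9, an inner carbon of the diene `[CH2:8]=[CH:3][C:9](=[CH2:5])C(C)(C)C`. C9 is bonded to C3 and to C5, and C5 is one of the two methylene ends that react. The other end, C8, lies beyond C3. So the varied group stands right beside one reacting atom, while C9 itself forms no new bond. In the alkyne `[CH:1]#[C:7]C#N`, C7 carries the cyano group and C1 carries a hydrogen.

Two bonds form, C8-C7 and C5-C1, and a ring of six atoms closes through C5, C9, C3, C8, C7 and C1. In the drawn product C3-C9 rises to a double bond, while C8-C3 and C9-C5 each drop to a single bond. C7-C1, drawn triple in the alkyne, stands as a double bond in the ring. That product is `CC(C)(C)[C:9]1=[CH:3][CH2:8][C:7](C#N)=[CH:1][CH2:5]1`, with the group on C9 across the ring from the cyano group on C7.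

The other three members keep the same alkyne and the same labels, and change only the group on C9. The trimethylsilyl member starts from `[CH2:8]=[CH:3][C:9](=[CH2:5])[Si](C)(C)C`, the phenyl member from `[CH2:8]=[CH:3][C:9](=[CH2:5])c1ccccc1` and the acetoxy member from `[CH2:8]=[CH:3][C:9](=[CH2:5])OC(C)=O`. We can sort them by the atom that joins the group to C9. The tert-butyl and phenyl groups join through carbon, the first through a carbon carrying three methyl groups and the second through a ring carbon. The trimethylsilyl group joins through silicon. The acetoxy group joins through oxygen, and that oxygen also carries the carbonyl carbon.

Before any number, what would the drawings alone lead us to think? The forecaster reasoned that the cyano group would make the alkyne the electron-poor partner. It reasoned that the barrier would depend mainly on how well the group on C9 could push electron density into the diene. The forecaster argued that the oxygen lone pair would still donate into the diene despite the pull of the carbonyl. The forecaster expected that the acetoxy member would therefore have the lowest barrier. The forecaster thought that the phenyl group would raise the occupied orbital of the diene by extending the conjugation, and that it could twist at small cost. The phenyl member should then come next. The forecaster thought that the trimethylsilyl group would help moderately through its polarized silicon-carbon bond, and that its long bond would keep it away from the reacting ends. That member should come third. The forecaster judged that the tert-butyl group would be only a weak donor, and that it would stand in the way of C1 as it approached C5. That member would then have the highest barrier.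

Now we turn to the calculation. Energies are given in electronic energy at ωB97M-V/def2-TZVP//B3LYP-D3(BJ)/def2-SVP in the gas phase and a barrier is counted from the separated molecules, unless something else is named.

The blind forecast that the barriers would rise in the order the acetoxy member, the phenyl member, the trimethylsilyl member and the tert-butyl member stays open: the calculation does not settle it: in rising order of the barrier in electronic energy above the separated molecules at ωB97M-V/def2-TZVP//B3LYP-D3(BJ)/def2-SVP in the gas phase: the tert-butyl member, 17.6 kcal/mol, and the trimethylsilyl member, 18.0 kcal/mol, and the acetoxy member, 18.5 kcal/mol, and the phenyl member, 18.5 kcal/mol, about the same. Side by side, the four span a range of 0.9 kcal/mol between the lowest and the highest value of the barrier in electronic energy above the separated molecules at ωB97M-V/def2-TZVP//B3LYP-D3(BJ)/def2-SVP in the gas phase in the series.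

Does the reaction energy go along with the barrier here? We begin with a reaction energy of -70.7 kcal/mol in electronic energy between the separate, relaxed molecules of the two sides at ωB97M-V/def2-TZVP//B3LYP-D3(BJ)/def2-SVP in the gas phase for the tert-butyl member. Beside it we write a reaction energy of -70.0 kcal/mol in electronic energy between the separate, relaxed molecules of the two sides at ωB97M-V/def2-TZVP//B3LYP-D3(BJ)/def2-SVP in the gas phase for the trimethylsilyl member. The board then takes a reaction energy of -69.3 kcal/mol in electronic energy between the separate, relaxed molecules of the two sides at ωB97M-V/def2-TZVP//B3LYP-D3(BJ)/def2-SVP in the gas phase for the phenyl member. And we add a reaction energy of -70.1 kcal/mol in electronic energy between the separate, relaxed molecules of the two sides at ωB97M-V/def2-TZVP//B3LYP-D3(BJ)/def2-SVP in the gas phase for the acetoxy member.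

Next we look inside the saddle point, and we need one convention for that: bond orders are Wiberg bond orders in the IAO basis and charges are IAO charges, at B3LYP-D3(BJ)/def2-SVP. The transition state is early in all four members.

How far have the two new bonds come in each member? C5-C1 has made 35% of its change in bond order at the transition state of the tert-butyl member, and C8-C7 has made 17% of its change in bond order. Moving along, C5-C1 has made 36% of its change in bond order at the transition state of the trimethylsilyl member, and C8-C7 has made 18% of its change in bond order. Then C5-C1 has made 38% of its change in bond order at the transition state of the phenyl member, and C8-C7 has made 16% of its change in bond order. On the last line of the board, C5-C1 has made 40% of its change in bond order at the transition state of the acetoxy member, and C8-C7 has made 18% of its change in bond order.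

One quantity remains for us: the charge on the two carbons that meet in C5-C1. At the diene end we write C5 with a charge of -0.26 e at the transition state of the tert-butyl member and C5 with a charge of -0.24 e at the transition state of the trimethylsilyl member. Beside them stand C5 with a charge of -0.25 e at the transition state of the phenyl member and C5 with a charge of -0.28 e at the transition state of the acetoxy member. On the alkyne end we have C1 with a charge of -0.14 e at the transition state of the tert-butyl member and C1 with a charge of -0.14 e at the transition state of the trimethylsilyl member. The remaining pair shows C1 with a charge of -0.14 e at the transition state of the phenyl member and C1 with a charge of -0.12 e at the transition state of the acetoxy member.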